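How high is the barrier of this step, when one saddle point can be quoted as so many different numbers?

Look first at what is drawn: `COC[N:5]=[N+:3]=[N-:1].Fc1ccccc1[C:6]#[CH:9]>>COC[n:5]1[n:3][n:1][cH:9][c:6]1-c1ccccc1F`. N5, the azide nitrogen at the opposite end from N1, carries the methoxymethyl group, with N3 between the two. C6, the internal alkyne carbon, carries the fluorophenyl group, and C9 at the end of the alkyne carries a hydrogen. N5-C6 forms and N1-C9 forms, so a ring closes. The drawn product has a five-membered ring of N5, N3, N1, C9 and C6, with the two groups on the neighbouring ring atoms N5 and C6.

As drawn, from left to right, this step is a 1,3-dipolar cycloaddition of an azide to an alkyne.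

What should one expect from these structures alone? The forecaster reasoned that the azide must bend and the alkyne must lose its linear shape before the new bonds can form. It thought that neither substituent would be a strong activator. The forecaster expected the neighbouring placement of the two groups and the electron-poor aryl ring to add to the barrier. The forecaster expected a strong release of energy as two pi bonds became two sigma bonds and an aromatic five-membered ring appeared.

Now to the number itself. What follows is electronic energy at ωB97M-V/def2-TZVP on geometries from B3LYP-D3(BJ)/def2-SVP in the gas phase, with each barrier counted from the separated molecules, wherever nothing else is named. The calculation gives a barrier that comes to 17.4 kcal/mol above the separated molecules, in electronic energy at ωB97M-V/def2-TZVP//B3LYP-D3(BJ)/def2-SVP in the gas phase. The blind forecast of 26.0 kcal/mol for the barrier in electronic energy above the separated molecules at ωB97M-V/def2-TZVP//B3LYP-D3(BJ)/def2-SVP in the gas phase turned out 8.6 kcal/mol too high.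

That is the starting number, and the others belong to the same saddle point, each as another kind of energy. Zero-point energy is the first correction, and with it the saddle point shows a barrier that comes to 18.1 kcal/mol above the separated molecules, in electronic energy with zero-point energy at ωB97M-V/def2-TZVP//B3LYP-D3(BJ)/def2-SVP in the gas phase. Enthalpy is the next kind, with a barrier that comes to 17.7 kcal/mol above the separated molecules, in enthalpy at ωB97M-V/def2-TZVP//B3LYP-D3(BJ)/def2-SVP in the gas phase. Free energy comes after that, and here the calculation has a barrier that comes to 30.9 kcal/mol above the separated molecules, in free energy (harmonic, 1 atm) at ωB97M-V/def2-TZVP//B3LYP-D3(BJ)/def2-SVP in the gas phase. Treating the low modes after Grimme gives a barrier that comes to 32.0 kcal/mol above the separated molecules, in free energy (low modes after Grimme, 1 atm) at ωB97M-V/def2-TZVP//B3LYP-D3(BJ)/def2-SVP in the gas phase.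

A free energy also needs a standard state, which fixes the concentration at which every species is counted, and for dissolved molecules that reference is a fixed molarity and a fixed pressure is set aside. Keeping the harmonic treatment and moving to that standard state gives a barrier that comes to 29.0 kcal/mol above the separated molecules, in free energy (harmonic, 1 M) at ωB97M-V/def2-TZVP//B3LYP-D3(BJ)/def2-SVP in the gas phase. With the low modes after Grimme on that same standard state, the saddle point shows a barrier that comes to 30.1 kcal/mol above the separated molecules, in free energy (low modes after Grimme, 1 M) at ωB97M-V/def2-TZVP//B3LYP-D3(BJ)/def2-SVP in the gas phase.

Now to where the step leads. The path ends with a -67.0 kcal/mol reaction energy between the minima at the two ends of the path, in electronic energy at ωB97M-V/def2-TZVP//B3LYP-D3(BJ)/def2-SVP in the gas phase. The geometry calculation has a -65.0 kcal/mol reaction energy between the minima at the two ends of the path, in electronic energy at B3LYP-D3(BJ)/def2-SVP in the gas phase. The separated molecules show a -74.7 kcal/mol reaction energy between the separate, relaxed molecules of the two sides, in electronic energy at ωB97M-V/def2-TZVP//B3LYP-D3(BJ)/def2-SVP in the gas phase. The blind forecast of -55.0 kcal/mol for the reaction energy in electronic energy between the separate, relaxed molecules of the two sides at ωB97M-V/def2-TZVP//B3LYP-D3(BJ)/def2-SVP in the gas phase turned out 19.7 kcal/mol too high.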